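The bonds to be made and broken stand in the labelled reaction `C[Si](C)(C)[N:1]=[N+:7]=[N-:2].CC(=O)[C:3](C)=[CH2:6]>>CC(=O)[C@:3]1(C)[N:1]([Si](C)(C)C)[N:7]=[N:2][CH2:6]1`.

The step drawn here, read from left to right, is a 1,3-dipolar cycloaddition of an azide to an alkene.

The azide, `C[Si](C)(C)[N:1]=[N+:7]=[N-:2]`, is a chain of three nitrogen atoms, N1, N7 and N2. N1 carries a trimethylsilyl group and is joined to N7 by a double bond. N7 bears a formal positive charge, and N2, at the open end of the chain, a formal negative charge. The alkene, `[CH2:6]=[C:3](C)C(C)=O`, has its double bond between C3 and C6. C3 carries a methyl group and an acetyl group, and C6 is a methylene end with two hydrogens. The reacting ends differ on both partners: the silylated N1 and the terminal N2 on the azide, the substituted C3 and the unsubstituted C6 on the alkene. The reaction as drawn pairs N1 with C3 and N2 with C6.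

N1-C3 forms and N2-C6 forms, and these are the two new bonds; nothing is drawn as breaking outright. N1-N7 drops to a single bond, and C3-C6 drops to a single bond. N7-N2 is drawn as a double bond in the azide and again in the product. At the saddle point the reacting atoms form a ring of five atoms, and the carbonyl of the acetyl group is s-trans to the reacting C3-C6 double bond.

The product, `CC(=O)[C@@:3]1(C)[CH2:6][N:2]=[N:7][N:1]1[Si](C)(C)C`, holds a new five-membered ring of three nitrogens and two carbons. In it N1 bears the trimethylsilyl group, C3 is a stereocentre bearing the methyl and acetyl groups, and no atom carries a formal charge.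

Counted from the separated molecules: electronic energies, gas phase, geometries from B3LYP-D3(BJ)/def2-SVP throughout. From B3LYP/def2-SVP to B3LYP-D3(BJ)/def2-SVP this step's barrier goes from 23.4 kcal/mol to 12.0 kcal/mol: by -11.4 kcal/mol. In its class, 443 steps computed alike, the same change comes to -7.8 kcal/mol in the median and to between -9.4 kcal/mol and -6.3 kcal/mol in eight of ten: this step lies under the lower end of that span. What to allow for on a next step of this class computed alike: 1.6 kcal/mol around the barrier at B3LYP/def2-SVP with the class's median added, as in eight of ten or more of these steps. Held against this step: the sum, 15.6 kcal/mol, lies 3.6 kcal/mol from the barrier at B3LYP-D3(BJ)/def2-SVP, 12.0 kcal/mol: outside the allowance.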